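`COC(=O)OC[C:2]#[CH:9].C1CO[BH:1]O1`

Two bonds to make, C2-B1 and C9-H1, and one to break, B1-H1, all in this reaction: `COC(=O)OC[C:2]#[CH:9].C1CO[BH:1]O1>>COC(=O)OC[C:2](=[CH2:9])[B:1]1OCCO1`. I read the left side. The alkyne `[CH:9]#[C:2]COC(=O)OC` has a triple bond between C2 and C9. C9 is the terminal carbon and carries its own hydrogen. C2 carries a methylene group, and that methylene leads through an oxygen to a methyl carbonate. The borane `[BH:1]1OCCO1` is a five-membered ring with two oxygens. In it, B1 holds the two ring oxygens and H1, its one hydrogen. Now the right side. B1 is bonded to C2 and keeps its ring. The former H1 is bonded to C9, which then holds two hydrogens. C2-C9 is drawn double there. So the boron goes to the inner carbon and the hydrogen to the terminal one. The carbonate group is drawn alike on both sides. The ring on boron is drawn alike on both sides as well. Four atoms carry the change: C2, C9, B1 and H1. H1 moves from B1 to C9. Each of the two alkyne carbons gets one new partner.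

The step drawn here, read from left to right, is a hydroboration of an alkyne by a free monomeric borane, boron and hydrogen adding to one side over four centres.

I have the atoms in place and can follow the path. For the energies, here the level is B3LYP-D3(BJ)/def2-SVP in the gas phase, energies are told in electronic energy and a barrier is measured from the complex of the two partners, save where something else is named. For the bonds, the bond orders are of Wiberg's kind, in the IAO basis. The three to watch are C2-B1, C9-H1 and B1-H1. Once 1% of the stretch of the path in which the bonds change lies behind, the electronic energy at B3LYP-D3(BJ)/def2-SVP in the gas phase has come to 20.4 kcal/mol above the complex of the two partners; C2-B1 measures 2.37 Å (bond order 0.13), C9-H1 measures 2.30 Å (0.00), B1-H1 measures 1.20 Å (0.93).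

Where does the transition state lie? The transition state comes at 49% of the stretch of the path in which the bonds change. How high is it? The climb comes to a barrier of 36.2 kcal/mol at B3LYP-D3(BJ)/def2-SVP in the gas phase, in electronic energy, above the complex of the two partners. Beside it stands a barrier of 37.3 kcal/mol at ωB97M-V/def2-TZVP//B3LYP-D3(BJ)/def2-SVP in the gas phase, in electronic energy, above the complex of the two partners.

What do C2-B1, C9-H1 and B1-H1 look like there? Once 49% of the stretch of the path in which the bonds change lies behind, the electronic energy at B3LYP-D3(BJ)/def2-SVP in the gas phase has come to 36.2 kcal/mol above the complex of the two partners; C2-B1 measures 1.77 Å (bond order 0.50), C9-H1 measures 1.67 Å (0.18), B1-H1 measures 1.27 Å (0.64). Which of the two new bonds has come further there? At the transition state, C9-H1 is less advanced than C2-B1. How far have the bond changes come on the whole? Judged by how far the bond changes have come at the transition state, 34% on average (under 40% early, over 60% late), the transition state is early; the per cent of the stretch says where it lies on the way, which is another measure. The path runs in one stage.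

I take that and go on along the path. H1 and C9 are the pair to look at, then B1 and C2. Once 98% of the stretch of the path in which the bonds change lies behind, the electronic energy at B3LYP-D3(BJ)/def2-SVP in the gas phase has come to 6.6 kcal/mol below the complex of the two partners; C2-B1 measures 1.51 Å (bond order 0.90), C9-H1 measures 1.11 Å (0.91), B1-H1 measures 2.05 Å (0.03). The point at 98% of that stretch is not the path's end: its energy stands 42.9 kcal/mol above the minimum at the product end of the path. The step carries a reaction energy of -49.5 kcal/mol at B3LYP-D3(BJ)/def2-SVP in the gas phase, in electronic energy, between the minima at the two ends of the path.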